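The forecaster thought at once of a four-membered ring of reacting atoms, and it reasoned that such a ring should cost a great deal to reach. Let us put the structures on the board before we retell the rest. One reactant is `C[N:5](O)[C:3](N)=O`, where N5 carries a methyl group and a hydroxyl group and is bonded to C3, the carbon that also bears an amino group and a carbonyl oxygen. The other reactant is `N[CH:1]=[O:9]`, with C1 double-bonded to O9. The product is the one molecule `C[N:5](O)[CH:1](N)[O:9][C:3](N)=O`. Setting the pictures side by side, we read that N5-C1 forms, C3-O9 forms and N5-C3 breaks, while C1-O9 drops to a single bond. The reacting atoms N5, C1, O9 and C3 form a ring of four atoms at the transition state.

Now the reasoning from the structures alone. The forecaster reasoned that the lone pair on N5 would be shared with the carbonyl group at C3, so that N5 should be a weak nucleophile toward C1. It thought that the hydroxyl group on N5 would draw electron density away as well. The forecaster judged O9 to be a weak nucleophile, and it expected the new C3-O9 contact to be rather long at the saddle point for that reason. To the forecaster, C3 should be a poor electrophile, because two nitrogen atoms would donate into its carbonyl group. The forecaster assumed that giving up N5-C3 would cost the delocalisation of the amide, and it pictured that bond as already considerably stretched at the saddle point. With both new bonds thought to be partial and the breaking bond partly gone, the forecaster concluded that the transition state would be central. From all these handicaps it expected a high barrier.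

Bond orders (Wiberg, IAO basis) and IAO charges are ours, at B3LYP-D3(BJ)/def2-SVP on the geometries of the RGD1 data set. The saddle point and the energies are that set's own: electronic energies at B3LYP-D3/TZVP in the gas phase, each side as the set optimised it, each molecule on its own. The set assigned the saddle point to this reaction with a trained classifier, and it reports no path followed from it at a DFT level.

We begin with the geometry of the four-membered ring. At the oxygen corner the optimised saddle point has C3-O9 at 1.88 Å at the transition state. For this contact, the forecast of 1.98 Å for C3-O9 was 0.10 Å too long, which counts as a hit. Next to it in the ring is the bond that breaks, and we find N5-C3 at 1.61 Å. The forecast of 1.88 Å for N5-C3 was 0.27 Å too long. The remaining new bond completes the picture, with N5-C1 at 1.71 Å.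

Lengths are one measure; the bond orders give us shares of change. Taking the bonds in turn, N5-C1 stands at 56% of its change in bond order, and C3-O9 stands at 34% of its change in bond order. For the breaking bond, N5-C3 stands at 37% of its change in bond order. We also note that on average the three forming and breaking bonds stand at 42% of their change in bond order. On where the saddle point lies between the two sides: the blind forecast that the transition state would be central holds: the transition state is central.

That leaves the energies. The two sides differ by a reaction energy of 3.2 kcal/mol. For the way back, the data set has a 34.0 kcal/mol reverse barrier above the product. In the forward direction the calculation gives a 37.2 kcal/mol barrier above the separate reactants. Set against that number, the blind forecast of 44.0 kcal/mol for the barrier was 6.8 kcal/mol too high.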